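Student: Which bonds change in `C[C:7]#[N+:10][N-:5][C:6](c1c(F)c(F)c(F)c(F)c1F)=[C:8](C)[CH3:3]>>C/[CH:7]=[N:10]/[N:5]=[C:6](/c1c(F)c(F)c(F)c(F)c1F)[C:8](C)=[CH2:3]`, and what can I read off the structures?

Tutor: Start with the two bonds that the drawing changes outright: H3-C7 forms and H3-C3 breaks. As drawn, from left to right, this step is a [1,6] shift of hydrogen from a methyl group, cis to the dipole on the far carbon of the vinyl group, to the nitrile carbon of an N-vinyl nitrile imine, giving an azine. This shift is one of two rival steps of this nitrile imine, and this calculation does not show it to beat the other, ring closure to a 4H-pyrazole.

The molecule on the left, `C[C:7]#[N+:10][N-:5][C:6](=[C:8](C)[CH3:3])c1c(F)c(F)c(F)c(F)c1F`, is the nitrile imine. N10 carries a formal plus charge and N5 a formal minus charge. The molecule on the right, `[CH2:3]=[C:8](C)/[C:6](=[N:5]\[N:10]=[CH:7]\C)c1c(F)c(F)c(F)c(F)c1F`, is the azine, and it carries no formal charge. The chain from C3 through C8, C6, N5 and N10 to C7 holds six atoms, and the two bonds to H3 stand at its two ends. On the left, C3 is a methyl carbon on C8; on the right, having lost H3, it is a methylene end. C3-C8 rises to a double bond, and C8-C6 drops to a single bond. C6-N5 rises to a double bond. N10-C7 is drawn triple on the left and double on the right. At C7, a methyl group stands on both sides, and in the azine H3 is the second group on that carbon. A second methyl group stands on C8, and a pentafluorophenyl ring stands on C6.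

The two reaction energies told here are taken between the reactant and the product, each at its lowest located minimum, as the product side's energy less the reactant side's; in this class one molecule becomes another; the geometries, the harmonic frequencies and the energies all come from one level, B3LYP-D3(BJ)/def2-SVP in the gas phase; ideal gases, 1 atm for each species, 298.15 K: so the free energies are defined; the entropy term is the step's change of entropy times minus the temperature, and entropy that is lost gives that term a plus sign. The correction of this step is +0.6 kcal/mol: its reaction energy is -16.1 kcal/mol in electronic energy and -15.5 kcal/mol in free energy. The number of molecules stays the same, so translation and nearly all rotation carry over: the entropy term alone comes to +0.6 kcal/mol. Leaving the class aside and counting all 17,607 computed steps in which one molecule becomes another, none larger than 26 non-hydrogen atoms, the median correction is +0.1 kcal/mol, four in five from -1.6 kcal/mol to +3.1 kcal/mol; so the rule by the count of molecules reads, for a step of no known class: its electronic reaction energy unchanged, with 3.0 kcal/mol as the margin. Narrowed to this class (99 counted steps) the median correction is +1.4 kcal/mol and four in five fall between +0.6 kcal/mol and +2.5 kcal/mol; the step told here stands at the lower end of that range. The class's rule gives a further step's reaction energy in free energy as its electronic reaction energy plus 1.4 kcal/mol, and its margin is 1.1 kcal/mol (how far that range reaches from its median: at least four in five of the counted steps stay within that margin); the two margins come from how far the corrections scatter; the error of the level itself is in neither; 1.1 kcal/mol on a median correction of 1.4 kcal/mol: more than half: what the class adds for a further step is the direction of the correction more than a number. On this step the rule by the count of molecules adds nothing: -16.1 kcal/mol against -15.5 kcal/mol computed, 0.6 kcal/mol apart, inside the count's margin of 3.0 kcal/mol. With the class known, -16.1 kcal/mol plus 1.4 kcal/mol comes to -14.7 kcal/mol, which leaves 0.8 kcal/mol to the computed -15.5 kcal/mol, inside the class's margin of 1.1 kcal/mol; of the two the rule by the count of molecules lands nearer. B3LYP-D3(BJ)/def2-SVP puts this step's electronic reaction energy too high: on the same geometries ωB97M-V/def2-TZVP gives -23.1 kcal/mol.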